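`CO[C:5]1=[C:10](C)[C@@H:2]2[CH:11]=[C:8](C)[C@H:4]1[O:7][C:3]2=O>>CO[c:5]1[cH:4][c:8](C)[cH:11][cH:2][c:10]1C.O=[C:3]=[O:7]`

`C[C:8]1=[CH:11][C@@H:2]2[C:3](=O)[O:7][C@H:4]1[C:5](C(F)(F)F)=[C:10]2C>>C[c:8]1[cH:11][cH:2][c:10](C)[c:5](C(F)(F)F)[cH:4]1.O=[C:3]=[O:7]`

The two reactions shown share their class: either one, taken from left to right as drawn, is a retro-Diels-Alder loss of carbon dioxide from the bicyclic adduct of a 2-pyrone and an alkyne.

The methoxy member carries a methoxy group on C5 where the trifluoromethyl member carries a trifluoromethyl group, and that is the single change between the two drawings. On the left-hand side of each reaction stands one molecule, a bicyclic lactone with the bridgehead carbons C2 and C4: one bridge runs through C10 and C5, one through C11 and C8, and one through the ester link of C3 and O7. On the right-hand side stand two molecules, a benzene ring and carbon dioxide, which holds C3 and O7.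

Two bonds of the left-hand side are gone on the right-hand side: C2-C3 and C4-O7. No atoms are joined on the right-hand side that were apart on the left-hand side. O7-C3 rises to a double bond. C2-C11, C2-C10, C8-C4 and C4-C5 gain double-bond character as bonds of the benzene ring, and C11-C8 and C10-C5, drawn double on the left-hand side, become bonds of that same ring.

On the left-hand side the changed group sits on C5, which is directly joined to C4, so it stands next to one end of C4-O7 and two bonds from C2. On the right-hand side it sits on the same carbon, now a ring carbon between C4 and C10.

Right-hand side less left-hand side, taken between the separate, relaxed molecules of the two sides: that is either member's reaction energy; the level B3LYP-D3(BJ)/def2-SVP and the gas phase are common to the four reaction energies; a difference of 1.0 kcal/mol or less is too close to call; above that, the lower reaction energy is the more negative or less positive one; the same structures, optimised at B3LYP-D3(BJ)/def2-SVP, are used for both kinds of energy, and the harmonic frequencies come from that level; a molecule's zero-point-corrected energy takes in, beside the electronic energy, the energy that its harmonic vibrations keep at absolute zero.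

The methoxy member has a reaction energy of -47.9 kcal/mol in electronic energy, the trifluoromethyl member one of -43.9 kcal/mol: a difference of 4.0 kcal/mol, and the methoxy member lies lower.

The reaction energies in the zero-point-corrected energy are -50.1 kcal/mol (the methoxy member) and -46.3 kcal/mol (the trifluoromethyl member): the methoxy member is lower in reaction energy by 3.8 kcal/mol.

The difference, the trifluoromethyl member's reaction energy less the methoxy member's, is itself a reaction energy: that of a formal exchange, the trifluoromethyl member's reaction run forwards and the methoxy member's run backwards.

The step from electronic energy to the zero-point-corrected energy changes the reaction energy of the methoxy member by -2.2 kcal/mol and that of the trifluoromethyl member by -2.4 kcal/mol; the difference reads +4.0 kcal/mol in electronic energy and +3.8 kcal/mol in the zero-point-corrected energy and so changes by 0.2 kcal/mol.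

In this class, where 329 pairs of 247 reactions are counted, one reaction energy shifts by 1.8 kcal/mol and a pair's difference by 0.1 kcal/mol (median sizes); in eight pairs out of ten the difference changes by 0.2 kcal/mol at most; a lower member is named in electronic energy in 250 pairs; in the zero-point-corrected energy that member stays lower in 243, gives way in none, and the call is too close in 7; this pair was itself counted for the class.

Looking ahead to the next pair of this class, the difference in electronic energy is kept as the estimate in the zero-point-corrected energy, with 0.2 kcal/mol either way covering eight cases out of ten; the ranking is kept in 243 of 250 ranked pairs; one reaction energy alone shifts by 1.8 kcal/mol in the median, at least double the 0.1 kcal/mol of a difference; whether the harmonic treatment is right in itself, these counts do not say.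

This pair's own difference changes by 0.2 kcal/mol between the two settings, within the rule's 0.2 kcal/mol; the ranking is the same both times: the methoxy member lies lower in electronic energy and in the zero-point-corrected energy.

How often such an estimate holds was counted on some computed cases of the class; for further cases it may hold less often.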